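The ring of atoms in which the bonds change belongs to the saddle point of `C[N:4]([NH2:7])[CH:8](C)[C:9](=O)O>>[H]/[N:7]=[N+:4](/C)[CH-:8]C.O=[CH:9]O`: five atoms, H7, N7, N4, C8 and C9. What changes in this step is this: a carbon-hydrogen bond forms, a carbon-carbon bond breaks, a hydrogen-nitrogen bond breaks and a nitrogen-nitrogen single bond becomes a double bond; the class of this step holds steps that start from one molecule, taken from a public data set and computed anew, that share one pattern of such changes with it. In the steps of one class the same bonds change and the same ones share an atom; the members have at most 10 non-hydrogen atoms. The reactant `C[CH:8]([C:9](=O)O)[N:4](C)[NH2:7]` is a carboxylic acid with a hydrazine unit on its alpha carbon. C8 carries a methyl group, one hydrogen, the carboxyl carbon C9 and N4. N4 is a tertiary nitrogen: it bears C8, a methyl group and N7. N7 is a terminal amino nitrogen with two hydrogens, and H7 is one of them. C9 bears a carbonyl oxygen and a hydroxyl group. The step splits this molecule into two. C8-C9 breaks and N7-H7 breaks, while C9-H7 forms and N4-N7 rises to a double bond. One product, `O=[CH:9]O`, is formic acid, with C9-H7 as its new bond. The other, `[H]/[N:7]=[N+:4](/C)[CH-:8]C`, is drawn with a formal positive charge on N4 and a formal negative charge on C8; N7 now bears one hydrogen, and C8 bears one hydrogen and the methyl group. The two barriers are taken from the minimum at the reactant end of the path; one level serves throughout, B3LYP-D3(BJ)/def2-SVP in the gas phase, for geometries and harmonic frequencies too; in this class one molecule passes through the saddle point. Vibrations keep half a quantum each even at absolute zero: the zero-point energy; its change on the way to the saddle point goes into the barrier. This step has an electronic barrier of 56.2 kcal/mol; with zero-point energy it stands at 51.7 kcal/mol: a correction of -4.5 kcal/mol. Among 51 steps of this class the correction runs from -6.0 kcal/mol to -4.7 kcal/mol in four cases of five, with -5.3 kcal/mol as its median; the step told here lies over that range. With only the electronic barrier of a further step in hand: take off 5.3 kcal/mol, keep 0.7 kcal/mol as margin; at least four of five counted steps lay inside. Checked on this step itself: 50.9 kcal/mol from the rule, 51.7 kcal/mol from the calculation, a distance of 0.8 kcal/mol, outside the margin.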